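`CO[C:8]([C:2](C)=[CH2:5])=[CH2:6].[CH2:4]=[O:1]`

What does the group on C8 do to the barrier and to the transition state when a diene adds across the carbon-oxygen double bond of formaldehyde, `[CH2:4]=[O:1]`?

The two dienes are `[CH2:5]=[C:2](C)[C:8](=[CH2:6])OC`, the methoxy member, and `[CH2:5]=[C:2](C)[C:8](=[CH2:6])CC`, the ethyl member. In both, C8 carries the varied group, its neighbour C2 carries a methyl group, and the methylene ends C6 and C5 sit on C8 and C2. C5-C4 and C6-O1 form in the same step, while C4-O1 drops to a single bond. C2-C8 rises to a double bond, and C8-C6 and C5-C2 each drop to a single bond. The varied group thus stands on C8, next to C6, one of the two diene atoms that take up a new bond.

From the structures one would expect the reaction to run on the highest occupied orbital of the diene. An ethyl group was thought to add only a weak donation. A methoxy group should push oxygen lone-pair density into the diene and raise that orbital. The forecaster reasoned that the gap to the empty orbital of formaldehyde would then narrow. The forecaster thought that the strongest donor effect would reach C6, while the electrophilic C4 would be attacked by C5. That mismatch should blunt the advantage and should leave part of it standing. The forecaster concluded that the methoxy member would have the lower barrier, and it guessed a size for the gap.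

Barriers are counted from the separated molecules; unless something else is named they are given in electronic energy, in the gas phase, at ωB97M-V/def2-TZVP//B3LYP-D3(BJ)/def2-SVP. Concerning the order of the two members, the blind forecast that the methoxy member would have the lower barrier does not hold: the barrier in electronic energy above the separated molecules at ωB97M-V/def2-TZVP//B3LYP-D3(BJ)/def2-SVP in the gas phase for the methoxy member, 25.5 kcal/mol, is higher than that for the ethyl member, 22.3 kcal/mol. The blind forecast of 2.0 kcal/mol for the gap by which the methoxy member would lie below the other, both barriers taken in electronic energy above the separated molecules at ωB97M-V/def2-TZVP//B3LYP-D3(BJ)/def2-SVP in the gas phase, came out 5.2 kcal/mol too large. In the calculation, the barrier in electronic energy above the separated molecules at ωB97M-V/def2-TZVP//B3LYP-D3(BJ)/def2-SVP in the gas phase of the ethyl member lies 3.2 kcal/mol below that of the methoxy member.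

Next come the two forming bonds, one at a time. The bond at C6, beside the varied group, is the one to ask about at the start. C6-O1 at the transition state of the methoxy member, 2.15 Å, is longer than that bond at the transition state of the ethyl member, 2.10 Å. At the other end of the diene, C5-C4 at the transition state of the methoxy member, 1.92 Å, is shorter than that bond at the transition state of the ethyl member, 2.01 Å.

How far have these bonds come? The bond orders are of Wiberg's kind, in the IAO basis, at B3LYP-D3(BJ)/def2-SVP. The mean share of their change in bond order that the two forming bonds have made at the transition state of the methoxy member, 42%, and that at the transition state of the ethyl member, 40%, are about the same. Within each member, C5-C4 is further along than C6-O1 at the transition state of the methoxy member, and at the transition state of the ethyl member, C6-O1 is less advanced than C5-C4. The synchronicity at the transition state of the ethyl member, 0.80, is larger than that at the transition state of the methoxy member, 0.72. On the position along the path, the transition state is central in both members.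

Each step ends at a six-membered ring with one oxygen atom, `COC1=C(C)CCOC1` or `CCC1=C(C)CCOC1`. The reaction energy in electronic energy between the separate, relaxed molecules of the two sides at ωB97M-V/def2-TZVP//B3LYP-D3(BJ)/def2-SVP in the gas phase for the methoxy member, -27.4 kcal/mol, is higher than that for the ethyl member, -32.5 kcal/mol. On the same two structures, the barrier in electronic energy above the separated molecules at B3LYP-D3(BJ)/def2-SVP in the gas phase for the ethyl member, 16.0 kcal/mol, is lower than that for the methoxy member, 19.3 kcal/mol.

How does the C5-C4 distance at the transition state go with the barrier in this pair?

In this pair the lower barrier in electronic energy above the separated molecules at ωB97M-V/def2-TZVP//B3LYP-D3(BJ)/def2-SVP in the gas phase goes with the longer C5-C4 distance at the transition state.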